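The forecaster had the drawn molecule `C[C:8]1=[C:7](C(F)(F)F)[CH2:5][S:2](=O)(=O)[CH2:4]1`, its products `[CH2:4]=[C:8](C)[C:7](=[CH2:5])C(F)(F)F` and `O=[S:2]=O`, and the list of bonds that change, and it had no number of the calculation. What does that much settle? The drawn molecule is a five-membered ring. S2 carries two oxygens and is bonded to the methylene carbons C4 and C5. C7 and C8 share the double bond of the ring; C7 bears the trifluoromethyl group and C8 the methyl group. On the way to the products C5-S2 and C4-S2 break, C5-C7 rises to a double bond, C8-C4 rises to a double bond and C7-C8 drops to a single bond. All of this can be read off the drawing. The drawing is silent on how long the breaking bonds are at the top of the path, on how high that top stands, and on where along the path it lies.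

For those questions the forecaster had only reasoning. The forecaster expected one concerted event, with both carbon-sulfur bonds breaking at once and no intermediate on the way. The forecaster reasoned that groups placed off the breaking bonds would have a mild influence. The methyl group on C8 should ease the loosening of C4-S2 slightly. The trifluoromethyl group on C7 should hold C5-S2 back a little. The two neighbouring groups should also push the barrier up a little against the unsubstituted ring. The forecaster concluded that C4-S2 would be stretched further than C5-S2 at the transition state. The forecaster judged that the stretch of both bonds would place the transition state centrally along the path.

Each of these points needs a number, and a stretch needs a starting value. The optimised ring has a C5-S2 distance of 1.84 Å at the reactant end of the path and a C4-S2 distance of 1.84 Å. Is there any stop between the ring and the products? The path runs in one stage. How long is C5-S2 at the saddle point? The optimised structure shows a C5-S2 distance of 2.42 Å at the transition state. The forecast of 2.32 Å for C5-S2 was 0.10 Å too short, which counts as a hit. The same question goes to C4-S2. Here the calculation places a C4-S2 distance of 2.19 Å. On this bond, the forecast of 2.40 Å for C4-S2 was 0.21 Å too long. The forecast that C4-S2 would be stretched further than C5-S2 does not hold: C5-S2 is the longer of the two.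

A distance is one measure, and a second is needed. By bond order is meant the Wiberg bond order in the IAO basis, by charge the IAO charge, at B3LYP-D3(BJ)/def2-SVP. The two breaking bonds stand at a bond order of 0.29 for C5-S2 at the transition state and a bond order of 0.41 for C4-S2. Set against where they began, C5-S2 stands at 61% of its change in bond order, and C4-S2 stands at 48% of its change in bond order. The two breaking bonds have made 54% of their change in bond order on average. And the carbon frame that has to become the diene? It shows a bond order of 1.42 for C5-C7, a bond order of 1.33 for C8-C4 and a bond order of 1.40 for C7-C8. Has charge moved as well? The sulfur has 1.93 e on S2 at the reactant end of the path beside 1.53 e on S2 at the transition state. For one of its neighbours the calculation sets -0.44 e on C5 at the reactant end of the path beside -0.30 e on C5 at the transition state. For the other it sets -0.45 e on C4 at the reactant end of the path beside -0.35 e on C4 at the transition state. How evenly do the two breaking bonds go? The step has a synchronicity of 0.88 at the transition state. As for the place of the saddle point along the path, the blind forecast that the transition state would be central holds: the saddle point is central.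

That leaves the energy, which no drawing can supply. Energies are given in electronic energy with zero-point energy at ωB97M-V/def2-TZVP//B3LYP-D3(BJ)/def2-SVP in the gas phase, unless something else is named, and a barrier is counted from the minimum at the reactant end of the path. The overall balance of the step is a reaction energy in electronic energy with zero-point energy between the minima at the two ends of the path at ωB97M-V/def2-TZVP//B3LYP-D3(BJ)/def2-SVP in the gas phase that comes to 11.8 kcal/mol. The climb to the saddle point comes out as a barrier of 33.1 kcal/mol in electronic energy with zero-point energy above the minimum at the reactant end of the path at ωB97M-V/def2-TZVP//B3LYP-D3(BJ)/def2-SVP in the gas phase. The blind forecast of 33.0 kcal/mol for the barrier in electronic energy with zero-point energy above the minimum at the reactant end of the path at ωB97M-V/def2-TZVP//B3LYP-D3(BJ)/def2-SVP in the gas phase was 0.1 kcal/mol too low, which counts as a hit.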